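What did the forecaster have to go on? Only the drawn structures, the list of changing bonds, and the questions asked. No number of the calculation was in view. The reactants are `CC[C:5]1([N:1](C)O)[NH:2][CH2:9]1` and `[H][H]`, and the products are `C[NH:1]O` and `[H]/[N:2]=[C:5](/CC)[CH3:9]`.

What do the structures themselves say? In the reactant C5, N2 and C9 make a three-membered ring. C5 also carries an ethyl group and N1, which bears a methyl group and a hydroxyl group. Between reactants and products C9-Ha forms and N1-Hb forms. Ha-Hb breaks, C5-N1 breaks and C9-N2 breaks. In the product C5 and N2 are drawn with a double bond.

How high should the barrier be? The forecaster reasoned that nothing is present to help split dihydrogen. It reasoned that three sigma bonds have to give way, so the cost should be that of an uncatalysed addition of dihydrogen. The forecaster thought that the lone pair on N1 could take up Hb as a proton. It thought that the lone pair on N2 would help push out the group on N1. Opening of the small ring was expected to help too, so the forecaster would place its value in the lower part of its range.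

What of the two distances? The forecaster expected the heavy-atom bonds to be stretched so that C9 could take up Ha. C9-N2 should then be clearly but not completely broken. Hb was expected to be approaching N1 without being fully bonded to it, beside an elongated dihydrogen bond.

Where would the transition state lie? The forecaster argued that a strong release of energy might make it reactant-like. It reasoned that the reorganisation of many bonds would pull it back, so it should be central.

Bond orders (Wiberg, IAO basis) and IAO charges are ours, at B3LYP-D3(BJ)/def2-SVP on the geometries of the RGD1 data set. The saddle point and the energies are that set's own: electronic energies at B3LYP-D3/TZVP in the gas phase, each side as the set optimised it, each molecule on its own. The set assigned the saddle point to this reaction with a trained classifier, and it reports no path followed from it at a DFT level.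

How long is the ring bond at the saddle point? The optimised structure has C9-N2 measuring 2.12 Å at the transition state. The forecast of 2.10 Å for C9-N2 is 0.02 Å shorter than the calculated value and counts as a hit.

And the new bond to nitrogen? Here the geometry shows N1-Hb measuring 1.41 Å. On this distance, the forecast of 1.35 Å for N1-Hb is 0.06 Å shorter than the calculated value and counts as a hit.

What do the other three changing bonds look like? The same structure has Ha-Hb measuring 0.99 Å, C9-Ha measuring 1.61 Å and C5-N1 measuring 1.56 Å.

How far has each bond come? For the two breaking bonds at the heavy atoms, C9-N2 has made 57% of its change in bond order, and C5-N1 has made 17% of its change in bond order. For dihydrogen, Ha-Hb has made 54% of its change in bond order. For the two forming bonds, C9-Ha has made 37% of its change in bond order, and N1-Hb has made 41% of its change in bond order. On average the several forming and breaking bonds stand at 41% of their change in bond order. The bond orders also yield a synchronicity of 0.83 at the transition state.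

Where does that place the saddle point? The blind forecast that the transition state would be central holds: the saddle point is central.

What are the energies? The calculation finds a reaction energy that comes to -36.1 kcal/mol. The way back has a reverse barrier of 103.2 kcal/mol above the separate products. In the forward direction there is a barrier of 67.1 kcal/mol above the separate reactants. As to that height, the blind forecast of 72.0 kcal/mol for the barrier lies 4.9 kcal/mol over the calculated value.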